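`CC(C)O/[CH:1]=[CH:2]\[CH2:5][O:4][C:8]#[N:3]>>CC(C)O[C@@H:1]([CH:2]=[CH2:5])[N:3]=[C:8]=[O:4]`

`CCOC(=O)/[CH:1]=[CH:2]\[CH2:5][O:4][C:8]#[N:3]>>CCOC(=O)[C@H:1]([CH:2]=[CH2:5])[N:3]=[C:8]=[O:4]`

Each of the two reactions drawn here, read from left to right, is a [3,3]-sigmatropic rearrangement of an allylic cyanate or thiocyanate to an isocyanate or isothiocyanate.

The single change between the two structures is the group on C1: the isopropoxy member has an isopropoxy group there, bonded through its oxygen, and the ethoxycarbonyl member has an ethoxycarbonyl group, bonded through its carbonyl carbon. Everything else in the two reactants is the same. Each molecule is an allylic cyanate: C1 and C2 share a double bond, C2 carries the methylene carbon C5, and C5 carries O4, which bears the cyano group made of C8 and N3. The varied group and C5 stand cis across the double bond. The six atoms N3, C8, O4, C5, C2 and C1 make an open chain, and the reaction joins its two ends. In both members N3-C1 forms and O4-C5 breaks. Along the chain, C2-C1 drops to a single bond, C5-C2 rises to a double bond, C8-O4 rises to a double bond, and N3-C8 drops to a double bond. The varied group sits directly on a reacting atom: C1 gains the bond to N3. Each product has a saturated C1 bearing hydrogen, the varied group, N3 and a vinyl group made of C2 and C5, with N3, C8 and O4 as the isocyanate unit.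

Which barrier is the lower is said only for gaps over 1.0 kcal/mol; the level and the medium stay the same throughout: B3LYP-D3(BJ)/def2-SVP, in the gas phase; the geometries come from B3LYP-D3(BJ)/def2-SVP for both kinds of energy, the harmonic frequencies from the same level; for either member a barrier is the height above the reactant at its lowest located minimum; the free energies are for 298.15 K, each molecule taken as an ideal gas at 1 atm.

In electronic energy one finds a barrier of 9.3 kcal/mol for the isopropoxy member and of 16.1 kcal/mol for the ethoxycarbonyl member; the gap is 6.8 kcal/mol, and the lower barrier is the isopropoxy member's.

In free energy the calculation gives 8.7 kcal/mol for the isopropoxy member and 15.4 kcal/mol for the ethoxycarbonyl member; the gap is 6.7 kcal/mol, and the lower barrier is the isopropoxy member's.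

From electronic energy to free energy the isopropoxy member's barrier moves by -0.6 kcal/mol and the ethoxycarbonyl member's by -0.7 kcal/mol; the ethoxycarbonyl member's barrier less the isopropoxy member's makes a gap of +6.8 kcal/mol before the change and of +6.7 kcal/mol after, a move of 0.1 kcal/mol.

Taking the counted pairs of the class together, 206 pairs of 148 reactions, a gap moves by 0.4 kcal/mol in the median where a barrier moves by 0.6 kcal/mol (sizes alone), and by 1.1 kcal/mol or less in eight pairs of ten; where the gap is called in electronic energy, in 141 pairs, the order holds in free energy in 125, turns in none and is too close to call in 16; the count holds this pair too.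

If a further pair of this class is in question, take the gap in electronic energy as the estimate of the gap in free energy, usually to within 1.1 kcal/mol; the barriers themselves move somewhat further: 0.6 kcal/mol in the median against 0.4 kcal/mol, less than twice as far; these numbers leave aside how near the harmonic treatment comes to the truth.

This pair's gap moves by 0.1 kcal/mol, within the 1.1 kcal/mol that eight of ten keep; and the order stands: the lower barrier is the isopropoxy member's in electronic energy and in free energy.

How often such an estimate holds was counted on some computed cases of the class; for further cases it may hold less often.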